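`C[C@@H:3]1[CH2:5][C:1](c2c(F)c(F)c(F)c(F)c2F)=[N:2]1>>C/[CH:3]=[N:2]\[C:1](c1c(F)c(F)c(F)c(F)c1F)=[CH2:5]`

`C[C@H:3]1[CH2:5][C:1](c2ccccc2F)=[N:2]1>>C/[CH:3]=[N:2]\[C:1](c1ccccc1F)=[CH2:5]`

The two reactions shown share their class: either one, taken from left to right as drawn, is a four-electron ring opening of a 1-azetine.

The one group swapped between the two: the group on C1, pentafluorophenyl in the pentafluorophenyl member, 2-fluorophenyl in the 2-fluorophenyl member. Pentafluorophenyl carries five fluorines, one on each ring carbon apart from the carbon bonded to C1; 2-fluorophenyl carries one fluorine, on a ring carbon next to that carbon.

Left-hand side, both members: a four-membered ring of C1, N2, C3 and C5, with C1 double-bonded to N2, a methyl group on C3, and C5 a methylene. Right-hand side, both members: an open chain, no ring of those four atoms left. Reading along it: C3 with its methyl group, N2, C1, and C5 as a methylene end.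

Now the bonds, the same for both members. C5-C3 breaks, which opens the ring. C1-C5 rises to a double bond. N2-C3 rises to a double bond. C1-N2 drops to a single bond.

Where the changed group sits: on C1 on both sides, directly on an atom whose bonds change. On the left, C1 is a ring atom; on the right, it is a chain atom between N2 and C5. The fluorines are further off, on the aromatic ring of that group.

Neither the kind of energy nor the medium changes: each number is an electronic reaction energy in the gas phase; for both members the reaction energy is taken between the reactant and the product, each at its lowest located minimum, right-hand side less left-hand side; lower means further towards the negative; at 1.0 kcal/mol or less apart, two reaction energies are too close to call; at neither level is a structure relaxed again: reactants and products stand as optimised at B3LYP-D3(BJ)/def2-SVP.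

The pentafluorophenyl member's reaction energy at B3LYP-D3(BJ)/def2-SVP amounts to -3.4 kcal/mol, the 2-fluorophenyl member's to -1.5 kcal/mol: the pentafluorophenyl member is lower in reaction energy by 1.9 kcal/mol.

At ωB97M-V/def2-TZVP the reaction energy of the pentafluorophenyl member is -0.2 kcal/mol and that of the 2-fluorophenyl member 2.6 kcal/mol; the pentafluorophenyl member's reaction energy is the lower of the two, by 2.8 kcal/mol.

Subtracting the pentafluorophenyl member's reaction energy from the 2-fluorophenyl member's gives the energy of a formal exchange: the 2-fluorophenyl member's reaction forwards, the pentafluorophenyl member's backwards.

Between B3LYP-D3(BJ)/def2-SVP and ωB97M-V/def2-TZVP the shifts in reaction energy are +3.2 kcal/mol for the pentafluorophenyl member, +4.1 kcal/mol for the 2-fluorophenyl member; with its sign, the difference is +1.9 kcal/mol before and +2.8 kcal/mol after the change, 0.9 kcal/mol apart.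

From 336 reactions of this class 399 pairs were formed and counted: signs aside, the median is 5.2 kcal/mol for a reaction energy's shift and 0.8 kcal/mol for a difference's change, and 1.6 kcal/mol bounds the change in eight pairs out of ten; ranking is possible at B3LYP-D3(BJ)/def2-SVP for 308 pairs: at ωB97M-V/def2-TZVP the ranking comes out the same in 261, opposite in none, too close to call in 47; this pair is one of the pairs counted for the class.

Looking ahead to the next pair of this class, carry the difference at B3LYP-D3(BJ)/def2-SVP over unchanged; eight times out of ten the difference at ωB97M-V/def2-TZVP lies within 1.6 kcal/mol of that; the lower member stays the lower in 261 of 308 pairs that can be ranked; one reaction energy alone shifts by 5.2 kcal/mol in the median, at least double the 0.8 kcal/mol of a difference; whether either level is right in itself, these counts do not say.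

Held against that rule, this pair's difference changes by 0.9 kcal/mol, within the rule's 1.6 kcal/mol; and the pentafluorophenyl member keeps the lower reaction energy from B3LYP-D3(BJ)/def2-SVP to ωB97M-V/def2-TZVP.

How often such an estimate holds was counted on some computed cases of the class; for further cases it may hold less often.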